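The acetyl member: `CC(=O)[CH:5]=[N+:7]=[N-:3].CCOC(=O)C[C:9]#[CH:1]>>CCOC(=O)C[C:9]1=[CH:1][N:3]=[N:7][C@H:5]1C(C)=O`

The hydrogen member: `[CH2:5]=[N+:7]=[N-:3].CCOC(=O)C[C:9]#[CH:1]>>CCOC(=O)C[C:9]1=[CH:1][N:3]=[N:7][CH2:5]1`

The pair shown is made of two reactions of a single class: from left to right as drawn, a 1,3-dipolar cycloaddition of a diazo compound to an alkyne each time.

The single change: C5 of the acetyl member carries an acetyl group where C5 of the hydrogen member carries a hydrogen atom. Left-hand side of each member: two separate molecules. One is the diazo compound, a chain C5, N7, N3 with a formal plus charge on N7 and a formal minus charge on N3. The other is the alkyne, whose triple bond joins C1, the terminal carbon with its hydrogen, to C9, which bears the methylene of the ethyl ester chain. Right-hand side of each member: one neutral molecule with a five-membered ring running C5, N7, N3, C1, C9 and back to C5. Two bonds are new there: C5-C9 forms and N3-C1 forms. No bond is gone outright. C5-N7, double on the left, drops to a single bond, and C9-C1, triple on the left, is a double bond on the right. The formal charges on N7 and N3 are gone. The changed group stands directly on C5 on both sides, so it sits on an atom whose bonds change: on the left on the diazo carbon, on the right on the ring carbon between N7 and C9.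

What is compared throughout is the electronic reaction energy in the gas phase; the structures of reactants and products were optimised once, at B3LYP-D3(BJ)/def2-SVP, and both levels use them; right-hand side less left-hand side, taken between the separate, relaxed molecules of the two sides: that is either member's reaction energy; a difference of 1.0 kcal/mol or less is too close to call; above that, the lower reaction energy is the more negative or less positive one.

The acetyl member's reaction energy at B3LYP-D3(BJ)/def2-SVP amounts to -52.1 kcal/mol, the hydrogen member's to -57.0 kcal/mol; the difference comes to 4.9 kcal/mol, and the lower value belongs to the hydrogen member.

At ωB97M-V/def2-TZVP the reaction energy of the acetyl member is -53.2 kcal/mol and that of the hydrogen member -58.4 kcal/mol; the hydrogen member's reaction energy is the lower of the two, by 5.2 kcal/mol.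

The difference, the hydrogen member's reaction energy less the acetyl member's, is itself a reaction energy: that of a formal exchange, the hydrogen member's reaction run forwards and the acetyl member's run backwards.

The acetyl member's reaction energy shifts by -1.1 kcal/mol between B3LYP-D3(BJ)/def2-SVP and ωB97M-V/def2-TZVP; the hydrogen member's shifts by -1.4 kcal/mol; the difference was -4.9 kcal/mol and becomes -5.2 kcal/mol: a change of 0.3 kcal/mol.

For this class the count runs over 329 pairs, which draw on 315 reactions: one reaction energy shifts by 2.5 kcal/mol and a pair's difference by 0.5 kcal/mol (median sizes); in eight pairs out of ten the difference changes by 1.6 kcal/mol at most; of 261 pairs with a lower member at B3LYP-D3(BJ)/def2-SVP, that member is still the lower at ωB97M-V/def2-TZVP in 236, the other one in 6, and the call is too close in 19; this pair is part of that count.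

Given a further pair from this class, no correction is applied: the difference at B3LYP-D3(BJ)/def2-SVP is taken over at ωB97M-V/def2-TZVP, and eight times out of ten that misses by 1.6 kcal/mol or less; in 236 of the 261 ranked pairs the lower member stays the same; for a single reaction energy the median shift is 2.5 kcal/mol, two times the difference's 0.5 kcal/mol or more; the 1.6 kcal/mol reflects how the differences scatter, not how accurate either level is.

This pair: a change of 0.3 kcal/mol in the difference, within the 1.6 kcal/mol that covers eight pairs in ten; and the hydrogen member keeps the lower reaction energy from B3LYP-D3(BJ)/def2-SVP to ωB97M-V/def2-TZVP.

How often such an estimate holds was counted on some computed cases of the class; for further cases it may hold less often.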